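Sketch the ring of `FC(F)[C:9]1=[CH:7][C:1](=[O:3])[C:8](=[O:6])[O:5]1` and read round it: five atoms, with O5 bonded to C9 and C8, carbonyl oxygens on C8 and C1 (O6 and O3), one hydrogen on C7, a double bond from C7 to C9, and a difluoromethyl group on C9. The second substrate, `Fc1cc(F)cc([C:9]2=[CH:7][C:1](=[O:3])[C:8](=[O:6])[O:5]2)c1`, has the same ring, with a 3,5-difluorophenyl group on C9 in place of the difluoromethyl group. The step as drawn is `FC(F)[C:9]1=[CH:7][C:1](=[O:3])[C:8](=[O:6])[O:5]1>>FC(F)[C:9]([CH:7]=[C:1]=[O:3])=[O:5].[C-:8]#[O+:6]`. O5-C8 breaks and C8-C1 breaks, C8 and O6 leave as carbon monoxide, and `[O:3]=[C:1]=[CH:7][C:9](=[O:5])C(F)F` stays behind. In the drawing, O5-C9 rises to a double bond, C7-C9 drops to a single bond, C1-C7 rises to a double bond and C8-O6 rises to a triple bond. The group that varies stands on C9, next to O5, an atom of a breaking bond.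

The forecaster pictured density flowing from O5 toward C9 as the ring opened. It reasoned that whatever sat on C9 would have to support that shift. The forecaster expected the 3,5-difluorophenyl ring to smooth the opening, since it would stay conjugated and could spread a partial charge at C9. The forecaster judged that the meta fluorines would weaken this help only somewhat. The forecaster reasoned that the difluoromethyl group would offer no conjugation and would pull density away. The forecaster concluded that the 3,5-difluorophenyl member should have the lower barrier, and it guessed a size for the gap as well.

Unless something else is named, an energy here is an electronic energy at ωB97M-V/def2-TZVP on geometries from B3LYP-D3(BJ)/def2-SVP in the gas phase, and a barrier is counted from the reactant at its lowest located minimum. On the order of the two barriers, the blind forecast that the 3,5-difluorophenyl member would have the lower barrier does not hold: the barrier in electronic energy above the reactant at its lowest located minimum at ωB97M-V/def2-TZVP//B3LYP-D3(BJ)/def2-SVP in the gas phase for the 3,5-difluorophenyl member, 27.3 kcal/mol, is higher than that for the difluoromethyl member, 24.6 kcal/mol. The blind forecast of 2.0 kcal/mol for the gap by which the 3,5-difluorophenyl member would lie below the other, both barriers taken in electronic energy above the reactant at its lowest located minimum at ωB97M-V/def2-TZVP//B3LYP-D3(BJ)/def2-SVP in the gas phase, came out 4.7 kcal/mol too large. Side by side in the calculation, the barrier in electronic energy above the reactant at its lowest located minimum at ωB97M-V/def2-TZVP//B3LYP-D3(BJ)/def2-SVP in the gas phase of the 3,5-difluorophenyl member lies 2.7 kcal/mol above that of the difluoromethyl member.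

Now the transition states, one bond at a time. C9 is bonded to O5, and O5-C8 is the breaking bond to look at next. The optimised saddle points carry 2.07 Å for O5-C8 and 2.01 Å for C8-C1 at the transition state of the difluoromethyl member, and 2.08 Å for O5-C8 and 2.06 Å for C8-C1 at the transition state of the 3,5-difluorophenyl member. Bond orders are Wiberg bond orders in the IAO basis, at B3LYP-D3(BJ)/def2-SVP. Setting the two saddle points against each other, the two members are about the same in the O5-C8 distance, the mean share of their change in bond order that the two breaking bonds have made and the synchronicity, all at the transition state. On the other breaking bond, C8-C1 at the transition state of the 3,5-difluorophenyl member, 2.06 Å, is longer than that bond at the transition state of the difluoromethyl member, 2.01 Å. Inside each member, at the transition state of the difluoromethyl member, C8-C1 is less advanced than O5-C8, and at the transition state of the 3,5-difluorophenyl member, O5-C8 is further along than C8-C1. As for where the saddle point stands along the path, the transition state is late in both members. At the end of the step, with the ketene and carbon monoxide apart, the reaction energy in electronic energy between the separate, relaxed molecules of the two sides at ωB97M-V/def2-TZVP//B3LYP-D3(BJ)/def2-SVP in the gas phase for the 3,5-difluorophenyl member, 13.2 kcal/mol, is higher than that for the difluoromethyl member, 9.9 kcal/mol. One last look, at the barriers from the geometry optimisation itself: the barrier in electronic energy above the reactant at its lowest located minimum at B3LYP-D3(BJ)/def2-SVP in the gas phase for the difluoromethyl member, 23.9 kcal/mol, is lower than that for the 3,5-difluorophenyl member, 27.6 kcal/mol.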